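Question: for the rearrangement `O=C[NH:7][CH2:1][C:8]#[CH:4]>>O=C[NH:7][CH:4]=[C:8]=[CH2:1]`, what does a forecast from the structures alone give for the barrier, for the two nitrogen-carbon lengths at the saddle point and for the position of the transition state, and what does the calculation give?

The forecaster could see the reactant `O=C[NH:7][CH2:1][C:8]#[CH:4]`, the product `O=C[NH:7][CH:4]=[C:8]=[CH2:1]`, the bonds that change and the setting of the calculation. It could see no energy, no length and no bond order of the calculation.

The structures as drawn say the following. In the reactant, N7 of the formamide group is bonded to the methylene carbon C1, C1 is bonded to C8, and C8 carries a triple bond to the terminal carbon C4. In the product, N7 is bonded to C4, and C8 stands between C4 and C1 with a double bond on each side. N7-C4 forms. N7-C1 breaks. C8-C4 drops to a double bond. C1-C8 rises to a double bond. The reacting atoms N7, C1, C8 and C4 make up a ring of four atoms at the transition state.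

Now the forecast. The forecaster pictured a four-centred arrangement with N7 above C8 and bound partly to both end carbons. It reasoned that such an arrangement would give poor overlap between the nitrogen lone pair and the pi system. It reasoned that the small ring would add to the cost, so a high barrier was expected. The forecaster thought that the formamide group would make N7 a poorer nucleophile and would give the migration no help. The forecaster judged the two sides to be close in energy and the migration close to symmetric. It reasoned that the transition state should therefore be central. The forming and the breaking bond were expected to have the same length there, and both should be strongly stretched beyond a normal single bond.

Now the calculation.

The saddle point and the energies at B97-D3/def2-mSVP are those of the data set of Grambow, Pattanaik and Green: electronic energies with zero-point energy in the gas phase, each side as the set optimised it. The set checked that the motion of the imaginary mode fits the bonds that change and reports no path followed down from the saddle point. Bond orders (Wiberg, IAO basis) and IAO charges are ours, at B3LYP-D3(BJ)/def2-SVP on the set's geometries, as is any energy named at that level.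

The geometry comes before the energies. As reference values for the two bonds to nitrogen, the calculation gives N7-C1 at 1.46 Å in the reactant and N7-C4 at 1.41 Å in the product. The saddle point shows lengths of 1.57 Å for N7-C4 and 1.66 Å for N7-C1 at the transition state. The bond orders at the same geometry give N7-C4 with a bond order of 0.83 and N7-C1 with a bond order of 0.77. For the carbon chain the calculation gives C8-C4 with a bond order of 1.89 and C1-C8 with a bond order of 1.10. On how much of its change each nitrogen-carbon bond has made: N7-C4 has made 78% of its change in bond order, and N7-C1 has made 22% of its change in bond order. For the pair as a whole, the two forming and breaking bonds have made 50% of their change in bond order on average. The calculation also gives a synchronicity of 0.43 at the transition state.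

The charges on nitrogen can be set side by side: the calculation gives N7 with a charge of -0.32 e in the reactant and N7 with a charge of -0.21 e at the transition state.

Then the energies. The calculation gives a barrier above the reactant that comes to 69.9 kcal/mol. For the step as a whole it gives a -7.3 kcal/mol reaction energy. For the back reaction it gives a reverse barrier above the product that comes to 77.2 kcal/mol. At this level the two sides lie further apart in energy than the forecaster judged, with the product lower.

The verdicts follow, item by item. On the position of the transition state: the blind forecast that the transition state would be central holds: this is a central transition state. On the forming bond: the blind forecast of 2.05 Å for N7-C4 at the transition state came out 0.48 Å too long. On the breaking bond: the forecast of 2.05 Å for N7-C1 came out 0.39 Å too long. On the barrier: the blind forecast of 55.0 kcal/mol for the barrier came out 14.9 kcal/mol too low.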